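Begin at the reactant end of the path, before any bond has started to change, and look at the step as drawn: `CC(=O)[C@:4]1(C(F)(F)F)[CH2:6][C:5](=O)[O:9]1>>CC(=O)[C:4](C(F)(F)F)=[CH2:6].O=[C:5]=[O:9]`. The step drawn here, read from left to right, is a loss of carbon dioxide from a beta-lactone ([2+2] cycloreversion to an alkene).

What do you have on the left? One molecule, `CC(=O)[C@:4]1(C(F)(F)F)[CH2:6][C:5](=O)[O:9]1`, whose ring has four members: three carbons and one oxygen. Walk round that ring with the labels. C4 is a quaternary carbon and a stereocentre, and it carries no hydrogen. Its neighbour C6 is a methylene group. C6 is joined to C5, the carbonyl carbon of the lactone, whose doubly bonded oxygen stands outside the ring. O9 is the ring oxygen, and it links C5 back to C4.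

What sits at the reacting atoms? C4 bears two groups, an acetyl group and a trifluoromethyl group, so the ketone carbonyl stands one atom away from the ring. C6 bears its two hydrogens and nothing else. C5 bears the carbonyl oxygen. O9 has no substituent at all, only its two ring bonds.

Now, what happens across the arrow? Two bonds break: C6-C5 and C4-O9. These two share no atom, so the ring comes apart into two fragments. No bond is drawn between atoms that were apart in the reactant. The other two ring bonds change their order instead. C6-C4 rises to a double bond, and that gives the alkene `[CH2:6]=[C:4](C(C)=O)C(F)(F)F`, with a methylene end at C6 and with the acetyl and trifluoromethyl groups still on C4. O9-C5 rises to a double bond as well. C5 already holds its carbonyl oxygen, so the second fragment is `O=C=O`, carbon dioxide.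

Count what you have just read: all four bonds of the ring change, and none of the bonds outside it appears on the list of changes. Every atom of the reactant turns up on the right, in one product or the other.

Counted from the minimum at the reactant end of the path, the energies are electronic, at B3LYP-D3(BJ)/def2-SVP in the gas phase; how far a bond has come is measured by the share made of its change in Wiberg bond order from end to end of the path. This step's barrier is 41.5 kcal/mol and its reaction energy -17.8 kcal/mol. The saddle point in numbers: C6-C5 1.82 Å (bond order 0.51) and C4-O9 2.09 Å (bond order 0.22). At the saddle point the two breaking bonds have come 61% of their way on the mean; its class, 142 steps computed alike, has a median of 59%, with eight of ten from 57% to 60%: this step lies at the upper edge of that span, within a point of its end. Of these steps the half with a reaction energy of -14.7 kcal/mol or under has its saddle points at a median of 59%, the other half at 59%: within a point of each other: in this class the two halves do not part; this step is of the more downhill half. Beside two other classes computed alike, from the most downhill on, each with its median reaction energy and the median of how far the bonds have come at its saddle points: 205 steps of the kind a 1,3-dipolar cycloaddition of a nitrile sulfide to an alkyne: -75.4 kcal/mol, 18%; this step's own class, 142 steps: -14.7 kcal/mol, 59%; 382 steps of the kind an azide-tetrazole ring closure: +0.9 kcal/mol, 36%. In 0 of every 100 steps of this step's class the bond that stands in C6-C5's place is further along at the saddle point than the one in C4-O9's, in 98 the other way round; in 2 the two are level or no call can be made; in this step C4-O9 is the further along. Eight of ten or more of the steps of this step's class keep within 2 points of its median; allow for as much on a next step of the class. At the more reliable ωB97M-V/def2-TZVP the median reaction energy for the azide-tetrazole ring closure would be about -5 kcal/mol in place of +0.9 kcal/mol, so over half of the steps counted for it are downhill, not uphill.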